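I start with what the forecaster could see. It had the two structures, the list of bonds that change, the method and the medium. It had no energy, no length and no bond order from the calculation.

The reactant is `N[N+:4](=[CH2:8])[N:2]([O-:1])[CH2:7]O`. The product is `N[N:4]([CH2:8][CH2:7]O)[N:2]=[O:1]`. I read the change off the drawings. C7 carries the hydroxyl group and is bonded to N2. C8 is the methylene end on N4, which bears the formal positive charge. O1 bears the formal negative charge. C7-N2 breaks. C8-C7 forms. C8-N4 drops to a single bond. N2-O1 rises to a double bond. The reacting atoms C7, N2, N4 and C8 make a ring of four atoms at the saddle point. The formal charges are gone in the product.

Now the forecast. The forecaster reasoned that the hydroxyl oxygen would stabilise positive character growing on C7 as it leaves N2. It thought that the amino group on N4 would let the electrons move toward C8 readily. The forecaster argued that a four-centre shift of a saturated carbon would be poorly aligned, so it expected that to keep the barrier up. It expected the loss of charge separation to make the step release energy, and it expected that to take something off the barrier. For the geometry, the forecaster reasoned that the ring of four would force both partial bonds to be long. It expected the forming bond to be the longer of the two. The transition state as a whole was expected to be central.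

I take the geometry first. In the breaking bond the calculation gives C7-N2 measuring 1.48 Å at the reactant end of the path, then C7-N2 measuring 2.10 Å at the transition state. On this length: the forecast of 2.05 Å for C7-N2 is 0.05 Å shorter than the calculated value and counts as a hit. In the new bond the calculation gives C8-C7 measuring 2.55 Å, and at the other end C8-C7 measuring 1.53 Å at the product end of the path. On this length: the blind forecast of 2.25 Å for C8-C7 at the transition state is 0.30 Å shorter than the calculated value.

Next, how far has each bond come? One convention before that: charges are IAO charges and bond orders are Wiberg bond orders in the IAO basis, at B3LYP-D3(BJ)/def2-SVP. The calculation finds that C7-N2 stands at 66% of its change in bond order at the transition state, and that C8-C7 stands at 34% of its change in bond order. For the pair, the two forming and breaking bonds have made 50% of their change in bond order on average. On the place of the saddle point: the blind forecast that the transition state would be central holds: this is a central transition state.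

Now the energies. The convention: what follows is electronic energy at ωB97M-V/def2-TZVP on geometries from B3LYP-D3(BJ)/def2-SVP in the gas phase wherever nothing else is named, with each barrier counted from the minimum at the reactant end of the path. For the whole step the calculation gives a -48.4 kcal/mol reaction energy in electronic energy between the minima at the two ends of the path at ωB97M-V/def2-TZVP//B3LYP-D3(BJ)/def2-SVP in the gas phase. How high is the climb? The calculation gives a barrier in electronic energy above the minimum at the reactant end of the path at ωB97M-V/def2-TZVP//B3LYP-D3(BJ)/def2-SVP in the gas phase that comes to 45.6 kcal/mol. On the barrier: the blind forecast of 28.0 kcal/mol for the barrier in electronic energy above the minimum at the reactant end of the path at ωB97M-V/def2-TZVP//B3LYP-D3(BJ)/def2-SVP in the gas phase lies 17.6 kcal/mol under the calculated value.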